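Which bonds change in this small brominated, fluorinated ring ketone, and what can be said about its barrier?

Let us begin with the groups, reading them off the reaction as drawn: `O=[C:6]1[CH:4]=[C:9](Br)[C@@H:2]1F>>O=[C:6]=[CH:4]/[C:9](Br)=[CH:2]\F`. C2 carries a fluorine and a hydrogen, and it is a stereocentre. One neighbour of C2 is C9, which carries the bromine. The other neighbour of C2 is C6, the carbonyl carbon with its oxygen. C4 carries one hydrogen and is bonded to C6 and C9. The step drawn here, read from left to right, is an electrocyclic ring opening of a cyclobutenone to a vinylketene.

Take the reactant slowly, going round the ring of four carbons. C6 is joined to C4 by a single bond, C4 is joined to C9 by a double bond, C9 is joined to C2 by a single bond, and C2 is joined back to C6 by a single bond. The fluorine and the bromine therefore stand on adjacent ring carbons, and the carbonyl carbon is adjacent to the carbon with the fluorine.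

Now the changes, bond by bond. C6-C2 breaks, and the ring is lost. C6-C4 rises to a double bond. C9-C2 rises to a double bond. C4-C9 drops to a single bond. No new bond joins two atoms that were unbonded in the reactant, and the fluorine and the bromine stay on their carbons.

The product, `O=[C:6]=[CH:4]/[C:9](Br)=[CH:2]\F`, is an open chain of four carbons. C6 is now the central carbon of a ketene unit, with double bonds to the oxygen and to C4. C2 is now the end of the chain and is no longer a stereocentre.

In this class one molecule passes through the saddle point; level, geometries and harmonic frequencies: B3LYP-D3(BJ)/def2-SVP, gas phase; both barriers count from the reactant at its lowest located minimum. Zero-point energy is what a molecule's vibrations keep at absolute zero; a barrier takes in its change from starting point to saddle point. A correction of -1.8 kcal/mol leads from 30.6 kcal/mol in electronic energy to 28.8 kcal/mol with zero-point energy. In the 606 reactions counted for this class the median correction is -1.7 kcal/mol, four in five from -1.9 kcal/mol to -1.5 kcal/mol. A margin of 0.2 kcal/mol around the electronic barrier less 1.7 kcal/mol took in at least four in five of these reactions: keep it for a further reaction. Here: 30.6 kcal/mol less 1.7 kcal/mol leaves 28.9 kcal/mol, against 28.8 kcal/mol computed: 0.1 kcal/mol apart, inside the margin.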